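`C=[C:7]([CH:3]=O)/[C:5](C)=[CH:8]/O>>C=[C:7]=[C:5](C)[C@@H:8](O)[CH:3]=O` Of the carbon atoms in the enol part of the chain, which one, if any, is most positive at the transition state of the three places along the path?

As drawn, the reactant is a branched diene that carries a formyl group on one inner carbon, a methyl group on the other and a hydroxyl group at the chain end; the product is an allene with a hydroxy aldehyde unit. The formyl group migrates: C8-C3 forms and C7-C3 breaks, within a ring of four reacting atoms.

Atom by atom, the IAO charge, at B3LYP-D3(BJ)/def2-SVP, in e at the reactant end of the path, then at the transition state, then at the product end: C3 0.25, 0.19, 0.25; C7 -0.03, -0.03, 0.01; C5 -0.10, 0.09, -0.04; C8 0.09, 0.06, 0.06.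

C5 is the methyl-bearing carbon, placed between the carbon that the formyl group leaves and the hydroxyl-bearing carbon that receives it, and of the three places it is at the transition state that C5 is most positive: by 0.19 e against the reactant end of the path, by 0.13 e against the product end.

Once more in the order reactant end of the path, transition state, product end, the bonds that change have these Wiberg orders (IAO basis, at B3LYP-D3(BJ)/def2-SVP): C8-C3 0.00, 0.61, 0.96; C7-C3 1.04, 0.59, 0.02; C5-C7 1.10, 1.23, 1.87; C5-C8 1.67, 1.09, 0.93.

C3 is the formyl carbon, bonded to its oxygen atom on both sides of the drawing and held by one chain carbon at each end of the path; in the calculation, among the bonds that form or break the one furthest along at the transition state is C8-C3, which forms, at 64% of its change in bond order; the one least far along is C7-C3, which breaks, at 44%.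

The synchronicity at the transition state is 0.82: it is counted only over the bonds that form or break (C8-C3 and C7-C3), not over those that only change their order, and 1 would mean that all of them have gone through the same share of their change in bond order.

The Wiberg orders of an atom's own changing bonds, summed at the reactant end of the path, then at the transition state, then at the product end: C5 (C5-C7 and C5-C8): 2.77, 2.32, 2.80, with its lowest value at the transition state.

Of every 100 labelled carbon and hydrogen atoms, in the steps computed for this set as this one was, that have two or more changing bonds and are more positive at the transition state than at either end of the path, the sum of these bonds' orders is lowest at the transition state, by 0.10 or more against both ends, in 84, neither lowest nor highest by that much in 15, and highest in 1; C5 is one of the 84 with the lowest sum at the transition state.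

For this migration of the formyl group along the carbon chain the calculation gives a barrier of 66.4 kcal/mol in electronic energy above the minimum at the reactant end of the path at ωB97M-V/def2-TZVP//B3LYP-D3(BJ)/def2-SVP in the gas phase.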